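Bonds to make and break, by label, for this step: `CC(=O)O[C:5]1=[CH:4][S:2][C:7](C)(C)[CH:1]=[CH:8]1>>CC(=O)O/[C:5]([CH:4]=[S:2])=[CH:8]/[CH:1]=[C:7](C)C`. As drawn, from left to right, this step is a six-electron ring opening of a 2H-thiopyran, in which the bond from sulfur to the saturated ring carbon breaks, to an open-chain thiocarbonyl compound with a cis middle double bond.

Note to self: S2-C7 breaks, and that is the one connection lost; no pair of atoms unbonded on the left is bonded on the right. The left side is a six-membered ring of one sulfur and five carbons, running S2, C4, C5, C8, C1, C7 and back to S2, with an acetate ester attached through its oxygen at C5. As drawn, S2 is singly bonded to C4 and to C7, and the ring's double bonds are C5-C4 and C1-C8. C7 is the saturated carbon and carries two methyl groups. C4, C8 and C1 carry one hydrogen each. The right side is one open chain, with S2 at one end as the thiocarbonyl sulfur on C4 and C7 at the other end. S2-C4 rises to a double bond. C7-C1 rises to a double bond. C8-C5 rises to a double bond. C1-C8 drops to a single bond. C5-C4 drops to a single bond.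

The level is B3LYP-D3(BJ)/def2-SVP in the gas phase, for geometries and harmonic frequencies too; throughout this class one molecule becomes another; each reaction energy is the difference between the reactant and the product, each at its lowest located minimum: what the product side has, less what the reactant side has; each species counts as an ideal gas at 1 atm, 298.15 K. The correction of this step is -2.6 kcal/mol: its reaction energy is 10.4 kcal/mol in electronic energy and 7.8 kcal/mol in free energy. Of this correction -0.1 kcal/mol is zero-point energy and thermal enthalpy and -2.5 kcal/mol the entropy term. Taking every class together, over 14,077 computed steps in which one molecule becomes another, none larger than 26 non-hydrogen atoms, the median correction is 0.0 kcal/mol, four in five from -1.7 kcal/mol to +2.8 kcal/mol; for a step whose class is not counted, that gives: the electronic reaction energy as it stands, margin 2.8 kcal/mol. Counting this class alone, 290 steps give a median correction of -2.8 kcal/mol, four in five between -3.5 kcal/mol and -2.0 kcal/mol; this step's own correction lies inside that range. Knowing the class sharpens the estimate: take 2.8 kcal/mol off the electronic reaction energy of a further step to reach the one in free energy, margin 0.8 kcal/mol, as far as that range reaches from the median; both margins are on the correction between the two kinds of energy, neither on the level's own error. Worked on this step, the rule by the count of molecules keeps 10.4 kcal/mol; computed: 7.8 kcal/mol; 2.6 kcal/mol apart, inside the count's margin of 2.8 kcal/mol. The class's rule yields 10.4 kcal/mol less 2.8 kcal/mol, that is 7.6 kcal/mol, and leaves 0.2 kcal/mol to the computed 7.8 kcal/mol: inside the class's margin of 0.8 kcal/mol; the nearer estimate is the class's.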